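What can be read off before any energy is named? The bromo member is drawn as `Br[C:2]([CH:9]=[CH2:5])=[CH2:3].Brc1ccc(C[CH:1]=[O:8])cc1>>Brc1ccc(C[C@@H:1]2[CH2:5][CH:9]=[C:2](Br)[CH2:3][O:8]2)cc1`, with the diene `[CH2:5]=[CH:9][C:2](=[CH2:3])Br` and the aldehyde `[O:8]=[CH:1]Cc1ccc(Br)cc1`. The trifluoromethyl member keeps that aldehyde and carries the diene `[CH2:5]=[CH:9][C:2](=[CH2:3])C(F)(F)F`. C5 and C3 are the two methylene ends of the diene, C1 is the carbonyl carbon and O8 its oxygen. Two bonds form, C5-C1 and C3-O8, and the product holds a six-membered ring of C1, C5, C9, C2, C3 and O8. In the same step C9-C2 rises to a double bond, while C2-C3, C5-C9 and C1-O8 drop to single bonds. The one group that differs stands on C2. C2 takes part in neither new bond, and it sits next to C3, an atom that does.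

What could the group do to the barrier? The forecaster reasoned that the diene would give up electron density toward the carbonyl. It expected positive character to gather over C9, C2 and C3. The forecaster mistakenly reasoned that a bromine on C2 could feed a lone pair into that charge, though resonance puts such a charge on the ends of the allyl unit, C9 and C3, and not on the middle carbon that bears the bromine. It expected a trifluoromethyl group to do the opposite, since it would pull density out of the diene. The forecaster concluded that the bromo member would have the lower barrier and that the other member would lie above it by a definite gap.

For the barriers, here the level is ωB97M-V/def2-TZVP//B3LYP-D3(BJ)/def2-SVP in the gas phase, energies are told in electronic energy and a barrier is measured from the separated molecules, save where something else is named. The members are compared by their exo transition states, and the endo ones are left out. The blind forecast that the bromo member would have the lower barrier does not hold: the barrier in electronic energy above the separated molecules at ωB97M-V/def2-TZVP//B3LYP-D3(BJ)/def2-SVP in the gas phase for the bromo member, 25.4 kcal/mol, is higher than that for the trifluoromethyl member, 22.6 kcal/mol. On the size of the separation, the blind forecast of 3.0 kcal/mol for the gap by which the bromo member would lie below the other, both barriers taken in electronic energy above the separated molecules at ωB97M-V/def2-TZVP//B3LYP-D3(BJ)/def2-SVP in the gas phase, came out 5.8 kcal/mol too large. From one member to the other, the barrier in electronic energy above the separated molecules at ωB97M-V/def2-TZVP//B3LYP-D3(BJ)/def2-SVP in the gas phase of the trifluoromethyl member lies 2.8 kcal/mol below that of the bromo member.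

What do the two transition states look like? The place to start is the neighbour of the group, C3, and its bond C3-O8. Here the calculation has C3-O8 at 2.02 Å at the transition state of the bromo member, beside C3-O8 at 1.99 Å at the transition state of the trifluoromethyl member. The remaining new bond is C5-C1, which closes at the end of the diene away from C2. And how far has each new bond changed? By bond order is meant the Wiberg bond order in the IAO basis, at B3LYP-D3(BJ)/def2-SVP. The two members are about the same in the C5-C1 distance, the share of its change in bond order that C5-C1 has made and the share of its change in bond order that C3-O8 has made, all at the transition state. Where on the path does the saddle point stand? The transition state is central in both members. And where does each step end? The reaction energy in electronic energy between the separate, relaxed molecules of the two sides at ωB97M-V/def2-TZVP//B3LYP-D3(BJ)/def2-SVP in the gas phase for the bromo member, -29.9 kcal/mol, is higher than that for the trifluoromethyl member, -31.4 kcal/mol.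

One question remains: what do the two barriers look like on the method that produced the geometries? The barrier in electronic energy above the separated molecules at B3LYP-D3(BJ)/def2-SVP in the gas phase for the bromo member, 19.3 kcal/mol, is higher than that for the trifluoromethyl member, 16.9 kcal/mol.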